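`COC(=O)[C:5]1=[C:4](C=O)[CH2:6][C:7](=O)[O:8][CH2:1]1`

Two bonds have to break, C6-C7 and C1-O8, and both can be read off `COC(=O)[C:5]1=[C:4](C=O)[CH2:6][C:7](=O)[O:8][CH2:1]1>>COC(=O)[C:5]([C:4](C=O)=[CH2:6])=[CH2:1].O=[C:7]=[O:8]`. As drawn, from left to right, this step is a retro-hetero-Diels-Alder loss of carbon dioxide from a 3,6-dihydro-2-pyranone to a diene. The reactant, `COC(=O)[C:5]1=[C:4](C=O)[CH2:6][C:7](=O)[O:8][CH2:1]1`, is a six-membered ring of five carbons and one oxygen, and the walk round it runs C1, C5, C4, C6, C7, O8 and back to C1. C1 and C6 are methylene carbons. C1 stands between the ring oxygen O8 and the alkene carbon C5; C6 stands between the alkene carbon C4 and the carbonyl carbon C7. C7 bears an exocyclic carbonyl oxygen as well as its single bond to O8, and these atoms make up the ester linkage of the ring. The ring double bond joins C4 and C5, and each of these two carbons carries a substituent: C5 a methyl ester group, C4 a formyl group. Neither substituent has a bond among those that change as drawn, and no hydrogen changes place. With C6-C7 and C1-O8 gone, the ring is open. C6-C4 rises to a double bond. C5-C1 rises to a double bond. C4-C5 drops to a single bond. O8-C7 rises to a double bond. What is new in the diene `[CH2:6]=[C:4](C=O)[C:5](=[CH2:1])C(=O)OC` is its pair of terminal methylene ends, C6 on C4 and C1 on C5. The second product is carbon dioxide, `O=[C:7]=[O:8]`, in which C7 now bears two oxygens by double bonds. Both barriers are electronic energies in the gas phase, counted from the reactant at its lowest located minimum, on geometries from B3LYP-D3(BJ)/def2-SVP. 44.5 kcal/mol at B3LYP/def2-SVP, 43.7 kcal/mol at B3LYP-D3(BJ)/def2-SVP: this step's barrier moves by -0.8 kcal/mol between the two. Eight of ten of the 476 steps of its class computed alike show a move between -1.7 kcal/mol and -0.1 kcal/mol, with a median of -1.0 kcal/mol: this step lies inside that span. Add the class's median to a barrier at B3LYP/def2-SVP: in eight of ten or more of these steps the sum lay within 0.9 kcal/mol of the barrier at B3LYP-D3(BJ)/def2-SVP; on a next step of the class allow for as much. On this step itself 44.5 kcal/mol with the median added gives 43.5 kcal/mol, 0.2 kcal/mol from the 43.7 kcal/mol at B3LYP-D3(BJ)/def2-SVP: within that allowance.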